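A: Start with the drawing: `C[S@@+:1]([CH-:9]C1CC1)[CH:5]1CCC[CH2:4]1>>C[S:1][CH2:9]C1CC1.C1C[CH:5]=[CH:4]C1`. On the left, S1 is a positively charged sulfur with three carbons on it: a methyl group, the ring carbon C5 of a cyclopentane, and C9. C9 carries the negative charge, a cyclopropyl group and a hydrogen. C4 is the ring neighbour of C5, and it bears H4.

B: Which bonds change?

A: H4-C9 forms, while H4-C4 and C5-S1 break. C4-C5 rises to a double bond, and the right side shows a neutral sulfide and cyclopentene.

A: The step drawn here, read from left to right, is an alpha',beta elimination of a free sulfonium ylide over five centres, the ylide carbon taking the beta hydrogen, giving an alkene and a sulfide.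

B: How high should the barrier be, judging from the structures?

A: The forecaster reasoned that C9 would be a strong internal base, so taking H4 should be easy. It expected the cyclic arrangement to cost something. It thought the carbon-sulfur cleavage would have to run far along at the saddle point. It reasoned that charge neutralization should keep the barrier in check.

B: And the overall energy change?

A: The forecaster argued that a charge-separated ylide going to two neutral molecules should lie downhill. A new carbon-hydrogen bond and a new pi bond should outweigh the loss of a weak carbon-sulfur bond.

B: Then fix the convention before any numbers.

A: Agreed: unless something else is named, barriers are counted from the reactant at its lowest located minimum and given in electronic energy, in the gas phase, at ωB97M-V/def2-TZVP//B3LYP-D3(BJ)/def2-SVP. The calculation finds an 18.7 kcal/mol barrier above the reactant at its lowest located minimum, in electronic energy at ωB97M-V/def2-TZVP//B3LYP-D3(BJ)/def2-SVP in the gas phase. The blind forecast of 17.0 kcal/mol for the barrier in electronic energy above the reactant at its lowest located minimum at ωB97M-V/def2-TZVP//B3LYP-D3(BJ)/def2-SVP in the gas phase lies 1.7 kcal/mol under the calculated value and counts as a hit.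

B: What comes after the bare electronic energy?

A: Zero-point energy, the vibrational energy that a molecule keeps even in its lowest state. With that term the step has a 16.2 kcal/mol barrier above the reactant at its lowest located minimum, in electronic energy with zero-point energy at ωB97M-V/def2-TZVP//B3LYP-D3(BJ)/def2-SVP in the gas phase. Enthalpy gives a 15.8 kcal/mol barrier above the reactant at its lowest located minimum, in enthalpy at ωB97M-V/def2-TZVP//B3LYP-D3(BJ)/def2-SVP in the gas phase.

B: And free energy?

A: The harmonic treatment gives a 16.6 kcal/mol barrier above the reactant at its lowest located minimum, in free energy (harmonic, 1 atm) at ωB97M-V/def2-TZVP//B3LYP-D3(BJ)/def2-SVP in the gas phase. Treating the low modes after Grimme gives a 16.4 kcal/mol barrier above the reactant at its lowest located minimum, in free energy (low modes after Grimme, 1 atm) at ωB97M-V/def2-TZVP//B3LYP-D3(BJ)/def2-SVP in the gas phase.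

B: What of the standard state?

A: On the molar scale, the harmonic treatment has a 16.6 kcal/mol barrier above the reactant at its lowest located minimum, in free energy (harmonic, 1 M) at ωB97M-V/def2-TZVP//B3LYP-D3(BJ)/def2-SVP in the gas phase. The Grimme treatment has a 16.4 kcal/mol barrier above the reactant at its lowest located minimum, in free energy (low modes after Grimme, 1 M) at ωB97M-V/def2-TZVP//B3LYP-D3(BJ)/def2-SVP in the gas phase.

B: Is there another starting point for the count?

A: The end of the path itself is one, and from there the step has an 18.7 kcal/mol barrier above the minimum at the reactant end of the path, in electronic energy at ωB97M-V/def2-TZVP//B3LYP-D3(BJ)/def2-SVP in the gas phase.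

B: Where does the step lead?

A: The path ends at a -32.3 kcal/mol reaction energy between the minima at the two ends of the path, in electronic energy at ωB97M-V/def2-TZVP//B3LYP-D3(BJ)/def2-SVP in the gas phase. The geometry level has a -35.5 kcal/mol reaction energy between the minima at the two ends of the path, in electronic energy at B3LYP-D3(BJ)/def2-SVP in the gas phase. The step shows a -28.6 kcal/mol reaction energy between the separate, relaxed molecules of the two sides, in electronic energy at ωB97M-V/def2-TZVP//B3LYP-D3(BJ)/def2-SVP in the gas phase. The blind forecast of -38.0 kcal/mol for the reaction energy in electronic energy between the separate, relaxed molecules of the two sides at ωB97M-V/def2-TZVP//B3LYP-D3(BJ)/def2-SVP in the gas phase lies 9.4 kcal/mol under the calculated value.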